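A: How high is the barrier of this step?

B: Take the drawing first. `[CoH:1]<-1(<-[C-]#[O+])(<-[CH2:2]=[CH:3]1Cn1c(-c2ccc(Cl)cc2)cs/c1=N\N=C\c1ccsc1)(<-[C-]#[O+])<-[P:5](c1ccccc1)(C)C>>[Co:1](<-[C-]#[O+])([C@H:3](Cn1c(cs/c1=N\N=C\c1cscc1)-c1ccc(Cl)cc1)[CH3:2])(<-[C-]#[O+])<-[P:5](c1ccccc1)(C)C`

A: What sits on the metal?

B: An arrow in the drawing marks a ligand atom that lends electrons to the metal, and neighbouring carbons with arrows are held side-on as one unit. In the starting complex Co1 holds dimethylphenylphosphine and two carbon monoxide ligands. Besides those, H1 and the alkene C3-C2 sit on Co1. C3 carries a methylene group tied to the nitrogen of a five-membered ring that also contains sulfur. That ring bears a para-chlorophenyl group on the carbon beside the nitrogen, and the ring carbon between nitrogen and sulfur carries an azine chain with a thienyl group at its end.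

A: Which atoms move, and what does the end of the drawing hold?

B: The step is an insertion of an alkene into a cobalt-hydrogen bond that gives the branched alkyl. C2-H1 forms while Co1-H1 and Co1-C2 turn into an agostic contact. In the end drawing C2 is a methyl group carrying the former H1, and C3 is the stereocentre bonded to Co1, the methyl group and the methylene group. A neural network potential named OrbMol v2 yielded the geometries and energies; OrbMol v2 approximates ωB97M-V/def2-TZVPD, and a small network taught at that level on similar steps corrected energies and geometries alike. All three points were computed with paired spins, as a singlet.

A: How does the alkene stand against the hydride at the start?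

B: At the start the alkene is already lined up with the bond from Co1 to H1.

A: And where does the phosphine stand?

B: On Co1, P5 starts opposite H1, and at the end it stands beside H1.

A: Does the end complex hold anything the lines leave out?

B: At the end H1 and C2 are held by Co1 in an agostic contact that is not drawn.

A: Were other arrangements or sites tried?

B: Forms with the ligands rearranged were not computed. No other reactive group of the molecule was tried. This is a single step of the cycle, from a complex taken as already formed.

A: What do the three points look like?

B: Co1-H1 goes from 1.47 Å through 1.49 Å at the top to 1.75 Å. Co1-C2 goes from 2.17 Å through 2.12 Å at the top to 2.21 Å. C2-H1 goes from 1.65 Å at the top to 1.16 Å at the finish. C3-C2 comes to 1.40 Å at the top, against 1.36 Å at the outset and 1.50 Å at the finish. At the top Co1-C3 is 2.08 Å, at the finish 1.95 Å. The angle C3-Co1-H1 is 90° at the top, and at the top the angle Co1-H1-C2 comes to 85°.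

A: Back to my question: what is the barrier?

B: Barriers are counted from the first minimum, in gas-phase electronic energy. The path crosses a saddle point 1.8 kcal/mol above the start. A single initial conformer stands behind the barrier. The step ends 5.4 kcal/mol below its start. The calculation gives 7.2 kcal/mol for the reverse step. In one direction, forward or back, the barrier lies near the error of the method. Zero-point energy is not part of the electronic energies, while a hydrogen moves in this step. The drawing fixed which carbon ends on cobalt, and the calculation did not choose it.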